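A: The forecaster saw only the structures and the bonds that change, and no number of the calculation.

B: Put the step as drawn on the board.

A: `c1c[c:3]([cH:5][c:2](c1)C(c1ccc2c(C(N(CC(O)=O)C2=O)=O)c1)=O)[N+]([O-])=O.[CH3:8]>>C1(c2cc(C([C:2]3[C@@H:5]([CH3:8])[C:3](=CC=C3)[N+](=O)[O-])=O)ccc2C(=O)N1CC(O)=O)=O`

B: What kind of step is that?

A: The step is an attack of a small carbon radical at a carbon of a six-membered aromatic ring.

B: Which atoms matter?

A: C5-C8 forms. C8 is the methyl carbon, and C5 is the ring carbon bearing hydrogen. C5 has C2 on one side, which carries the ketone carbonyl, and C3 on the other, which carries the nitro group. In the product C5 holds both the methyl group and its hydrogen, and C2 is drawn as the radical centre.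

B: What did the forecaster make of that site?

A: The forecaster reasoned that spin in the adduct would spread onto C2 and C3. It expected the ketone carbonyl and the nitro group to delocalise the unpaired electron there. The forecaster judged that polar effects should help at the saddle point. It expected the electronic barrier to lie below that of plain benzene. A near-perpendicular approach should keep the cost of the two flanking groups small.

B: And the free energy?

A: The forecaster reasoned that two species becoming one should add a cost from lost translational and rotational entropy. The forecaster concluded that the barrier should combine both parts.

B: And the forming bond?

A: The forecaster expected a fairly early transition state, so the forming C5-C8 bond should be long.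

B: Now the calculation. On what footing?

A: The measure is gas-phase free energy (1 atm, 298 K, Grimme's treatment of low modes), from the separate molecules. Behind the energies and structures stands the neural network potential OrbMol v2.

B: How high is the climb?

A: The step comes with a barrier of 15.2 kcal/mol; the blind forecast of 14.0 kcal/mol for the barrier proved 1.2 kcal/mol too low. One starting conformer underlies the barrier.

B: And the two sides against each other?

A: The step carries a -7.3 kcal/mol reaction energy, between the separated, relaxed molecules of both sides.

B: What do the ring bonds at C5 look like?

A: The calculation shows C2-C5 of length 1.39 Å at the start of the path beside C3-C5 at 1.38 Å at the path's start. Next come C2-C5 at 1.41 Å in the transition structure and C3-C5 at 1.40 Å in the transition state. Then come C2-C5 at 1.50 Å at the path's product end and C3-C5 at 1.49 Å at the end of the path.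

B: And the new bond?

A: The optimised structure on the far side has C5-C8 at 1.56 Å at the end of the path.

B: And at the saddle point?

A: There the structure shows C5-C8 measuring 2.27 Å in the transition structure, and the forecast of 2.30 Å for C5-C8 proved 0.03 Å too long. The potential was trained to match ωB97M-V with def2-TZVPD. The energy of the separated reactants was raised by four tenths of a kcal/mol, a correction fitted to DFT on like steps.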